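`O=c1o[cH:3][cH:6][cH:1][c:5]1F.c1ccc([C:2]#[CH:9])nc1`

Fluorine sits on C5, next to the lactone carbonyl carbon, and a pyridine ring sits on C2 of the alkyne, attached through the ring carbon next to its nitrogen, in the reaction as drawn: `O=c1o[cH:3][cH:6][cH:1][c:5]1F.c1ccc([C:2]#[CH:9])nc1>>O=C1O[C@@H:3]2[CH:6]=[CH:1][C@@:5]1(F)[C:2](c1ccccn1)=[CH:9]2`. As drawn, from left to right, this step is a Diels-Alder reaction of a 2-pyrone with an alkyne. The pyrone `O=c1o[cH:3][cH:6][cH:1][c:5]1F` is a six-membered ring of five carbons and one oxygen. Its ring oxygen is bonded to C3, which bears one hydrogen, and C6 and C1, each with one hydrogen, link C3 to C5. In the alternating bonds of this drawing, C3-C6 and C1-C5 are double bonds and C1-C6 is a single bond. The partner `[CH:9]#[C:2]c1ccccn1` is a terminal alkyne: C9 bears one hydrogen, and C2-C9 is a triple bond. The product `O=C1O[C@@H:3]2[CH:6]=[CH:1][C@@:5]1(F)[C:2](c1ccccn1)=[CH:9]2` is a bicyclic lactone with C3 and C5 as its bridgeheads. Two new bonds appear on this side: C5-C2 forms between the fluorine-bearing ring carbon and the alkyne carbon that holds the pyridine ring, and C3-C9 forms between the ring carbon bonded to oxygen and the alkyne carbon that bears hydrogen. No bond between two atoms is gone from the drawing. C2-C9 drops to a double bond. C5-C1 drops to a single bond, C6-C3 drops to a single bond, and C1-C6 rises to a double bond. Three links of two atoms each join the bridgeheads: C6 with C1, C9 with C2, and the ring oxygen with the carbonyl carbon. The two levels differ in how the energy is computed, not in the structures: the geometries are those of B3LYP-D3(BJ)/def2-SVP; reaction energies are differences between the separate, relaxed molecules of the two sides; electronic energies in the gas phase are used throughout. This step's reaction energy reads -40.8 kcal/mol at B3LYP-D3(BJ)/def2-SVP and -32.5 kcal/mol at B3LYP-D3(BJ)/def2-TZVP: a shift of +8.3 kcal/mol. Over 389 counted steps of this class, the shift has its median at +7.0 kcal/mol; +6.3 kcal/mol to +8.0 kcal/mol holds eight of ten; this step is among those counted and lies over that span. For a further step of this class, its reaction energy at B3LYP-D3(BJ)/def2-SVP plus 7.0 kcal/mol stands for the one at B3LYP-D3(BJ)/def2-TZVP; 1.0 kcal/mol is the margin, that span's farthest reach from its median; such a margin covers the move from one level to the other and says nothing of the error left at the second. Worked on this step, -40.8 kcal/mol plus 7.0 kcal/mol makes -33.8 kcal/mol; the calculation at B3LYP-D3(BJ)/def2-TZVP has -32.5 kcal/mol; the two values lie 1.3 kcal/mol apart, outside the margin. This step's reaction energy is better taken from ωB97M-V/def2-TZVP, which on the same geometries gives -41.8 kcal/mol.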